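What the forecaster could see in this case were the structures, the bonds that change, the level and the medium; every number of the calculation lay out of its sight. The reaction as drawn is `c1ccc([C:6]#[N+:7][S-:8])cc1.Clc1cccc([CH:4]=[CH2:5])c1>>Clc1cccc([C@@H:4]2[S:8][N:7]=[C:6](c3ccccc3)[CH2:5]2)c1`.

As drawn, from left to right, this step is a 1,3-dipolar cycloaddition of a nitrile sulfide to an alkene.

Partner A is `[S-:8][N+:7]#[C:6]c1ccccc1`, which bears C6, N7 and S8, and partner B is `[CH2:5]=[CH:4]c1cccc(Cl)c1`, which bears C4 and C5.

In partner A, C6 carries the phenyl ring and is joined by a triple bond to N7, and N7 is joined in turn to the terminal S8, with a formal positive charge on N7 and a formal negative charge on S8. In partner B, C4 carries the ring with the meta chlorine, and C5 is the methylene end of the double bond. The drawn product holds a five-membered ring. C6-C5 and S8-C4 are its new bonds, C5-C4 drops to a single bond, and C6-N7 is drawn as a double bond.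

The forecaster reasoned that the aryl group on C4 would stabilise partial positive or radical character at that carbon. It expected the carbon-carbon bond to be considerably more advanced than the sulfur-carbon bond at the transition state. The forecaster argued that a large and soft sulfur atom with diffuse orbitals should keep its contact with C4 long even once bonding was significant. The forecaster guessed a longer distance for the sulfur-carbon contact than for the carbon-carbon one.

For the height of the barrier, the forecaster judged the dipole to be a high-energy species with a small frontier orbital gap toward this alkene. That should keep the barrier down. It thought the meta chlorine too weak an inductive withdrawer to change the reactivity of the alkene much. The phenyl group on C6 was thought to add a slight cost for bending the linear dipole. The forecaster guessed a figure for the barrier above the complex of the two partners. The forecaster reasoned that a strongly exothermic step would reach its transition state with the reactants only slightly distorted. It concluded that the transition state would be early.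

The calculation begins with the shape of the path. Along the path the bonds change in one stage.

The optimised saddle point has C6-C5 at 2.22 Å at the transition state, and the forecast of 2.20 Å for C6-C5 turned out 0.02 Å too short, which counts as a hit. The other new bond appears in that structure as S8-C4 at 2.86 Å. The forecast of 2.65 Å for S8-C4 turned out 0.21 Å too short. The closed ring has C6-C5 at 1.52 Å at the product end of the path and S8-C4 at 1.88 Å.

How far have these bonds come at the saddle point? Bond orders put the question on a common scale. Bond orders are Wiberg bond orders in the IAO basis and charges are IAO charges, at B3LYP-D3(BJ)/def2-SVP. The two new bonds appear as C6-C5 with a bond order of 0.29 at the transition state and S8-C4 with a bond order of 0.20. The bonds drawn as triple and double in the partners appear as C6-N7 with a bond order of 2.11 and C5-C4 with a bond order of 1.61. C6-C5 has covered 30% of the way to its product bond order, and S8-C4 has covered 21% of the way to its product bond order. On average the two forming bonds stand at 25% of their change in bond order. The calculation also assigns this structure a synchronicity of 0.84 at the transition state. The blind forecast that the transition state would be early holds: this is an early transition state.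

Energies come next. Unless something else is named, an energy here is an electronic energy at ωB97M-V/def2-TZVP on geometries from B3LYP-D3(BJ)/def2-SVP in the gas phase and a barrier is counted from the complex of the two partners. For the step as a whole the calculation has a reaction energy that comes to -40.2 kcal/mol in electronic energy between the minima at the two ends of the path at ωB97M-V/def2-TZVP//B3LYP-D3(BJ)/def2-SVP in the gas phase.

The surroundings enter through continuum models. Going from the gas phase to a conductor-like polarizable continuum model of toluene at B3LYP-D3(BJ)/def2-SVP, in electronic energy, raises the barrier, counted from the separated molecules, by 1.1 kcal/mol. Going from the gas phase to a conductor-like polarizable continuum model of acetonitrile at B3LYP-D3(BJ)/def2-SVP, in electronic energy, raises the barrier, counted from the separated molecules, by 2.1 kcal/mol.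

The last question is the height of the climb in the gas phase. Level after level on the same structures (the saddle point and the minima on both sides, from B3LYP-D3(BJ)/def2-SVP), the barrier in electronic energy above the complex of the two partners in the gas phase reads 15.5 kcal/mol at B3LYP-D3(BJ)/def2-SVP, 15.0 kcal/mol at B3LYP-D3(BJ)/6-31G(d), 14.0 kcal/mol at PBE0-D3(BJ)/def2-SVP, 18.9 kcal/mol at ωB97X-D/def2-TZVP and 18.2 kcal/mol at ωB97M-V/def2-TZVP. The blind forecast of 12.0 kcal/mol for the barrier in electronic energy above the complex of the two partners at ωB97M-V/def2-TZVP//B3LYP-D3(BJ)/def2-SVP in the gas phase turned out 6.2 kcal/mol too low.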